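What has to happen for `[H]/N=[C:8](\N)[C:7](=O)/[N:5]=[CH:6]/C>>C[C-:6]=[N+:5]=[C:7]=O.[H]/N=[CH:8]\N` to go, and how far does its barrier depend on the kind of calculation behind it?

Take the bonds to be made and broken: C8-H6 has to form, and C6-H6 and C7-C8 have to break. The steps of its class are taken from two public data sets and computed anew: those in which the same pattern of bonds between the same elements forms, breaks and changes in order.

The reactant is one open-chain molecule with no ring and, as drawn, no formal charges. At its centre stands C7, a carbonyl carbon with a double bond to its oxygen and two single bonds, one to C8 and one to N5. C8 is the carbon of an amidine unit: it bears a nitrogen with one hydrogen through a double bond, an amino group through a single bond, and no hydrogen of its own. N5 carries no hydrogen and has a double bond to C6. C6 bears a methyl group and H6, the one hydrogen that changes partner in this step. The amino group, the other nitrogen on C8, the methyl group and the oxygen on C7 all keep their bonds.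

The one reactant comes apart into two molecules. One is formamidine, where C8 bears the former H6 in place of C7. In the other, C7-N5 rises to a double bond, giving an open chain in which C7 has double bonds to N5 and to oxygen. N5 now bears a formal positive charge, and C6, left with its methyl group, a formal negative charge. C6-N5 is drawn as a double bond on both sides of the arrow.

At the saddle point the reacting atoms H6, C6, N5, C7 and C8 form a ring of five atoms.

Barriers from the minimum at the reactant end of the path, in electronic energy, in the gas phase, on geometries optimised at B3LYP-D3(BJ)/def2-SVP. -0.2 kcal/mol: by so much this step's barrier moves from M06-2X/def2-TZVP, 82.0 kcal/mol, to ωB97M-V/def2-TZVP, 81.8 kcal/mol. Over 48 steps of the class, computed alike, that change has a median of +0.3 kcal/mol; its middle eight tenths run from -0.4 kcal/mol to +1.1 kcal/mol: this step lies inside that span. A small median move, +0.3 kcal/mol: what counts on a next step of this class computed alike is the allowance, 0.8 kcal/mol around the barrier at M06-2X/def2-TZVP with the median added: it held in eight of ten or more of these steps. For this step too the sum came within the allowance: 82.3 kcal/mol, 0.5 kcal/mol from its barrier at ωB97M-V/def2-TZVP; with nothing added the two barriers lie 0.2 kcal/mol apart; this step is itself among the 48 steps counted.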